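`C[Si](C)(C)C[C:8](=O)[O:2]/[CH:7]=[N:6]/C>>C[Si](C)(C)C[C:8](=O)[N:6](C)[CH:7]=[O:2]`

`C/[N:6]=[CH:7]/[O:2][CH:8]=O>>C[N:6]([CH:7]=[O:2])[CH:8]=O`

The two reactions drawn here belong to one class: read from left to right, each is a Mumm rearrangement.

The (trimethylsilyl)methyl member and the hydrogen member differ in one group, the one on C8. In the (trimethylsilyl)methyl member, C8 carries a methylene carbon, which in turn bears a silicon atom with three methyl groups; in the hydrogen member, C8 carries a hydrogen atom. This group stands directly on a reacting atom, and the remainder of the two reactants is identical. In each reactant, the carbonyl carbon C8 is joined through O2 to C7, a carbon that bears one hydrogen atom and is doubly bonded to N6, and N6 carries a methyl group. In both reactions, the acyl unit passes from oxygen to nitrogen: N6-C8 forms and O2-C8 breaks. C7-N6 drops to a single bond, and C7-O2 rises to a double bond. Each product is an imide, in which N6 carries the methyl group, the formyl carbon C7 with O2 as its carbonyl oxygen, and the acyl carbon C8. The product of the (trimethylsilyl)methyl member has C8 in a (trimethylsilyl)acetyl group; the product of the hydrogen member has C8 as a second formyl carbon.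

The barriers are told in electronic energy, all of them at B3LYP-D3(BJ)/def2-SVP; each structure is the one optimised in the gas phase, and the solvent model is laid on it by a single point; the zero of both barriers is the reactant at its lowest located minimum; two barriers that lie 1.0 kcal/mol or less apart count as too close to call. For the (trimethylsilyl)methyl member the barrier in the gas phase is 21.5 kcal/mol, for the hydrogen member it is 22.8 kcal/mol; between the two lies a gap of 1.3 kcal/mol, the (trimethylsilyl)methyl member being the lower. In a conductor-like polarizable continuum model of toluene one finds a barrier of 21.4 kcal/mol for the (trimethylsilyl)methyl member and of 21.9 kcal/mol for the hydrogen member; with 0.5 kcal/mol between the two, the barriers are too close to call. With the change of medium the (trimethylsilyl)methyl member's barrier moves by -0.1 kcal/mol and the hydrogen member's by -0.9 kcal/mol; with its sign, as the hydrogen member's barrier less the (trimethylsilyl)methyl member's, the gap reads +1.3 kcal/mol and then +0.5 kcal/mol: a move of 0.8 kcal/mol. Across 136 counted pairs of 109 reactions in this class, a barrier's move has a median size of 0.3 kcal/mol, a gap's move one of 0.3 kcal/mol, and eight of ten gaps move by no more than 0.5 kcal/mol; counted over the 70 pairs whose gap is called in the gas phase: the same order in the conductor-like model of toluene in 61, the other order in none, too close to call in 9; this pair is among those counted. Where a further pair of the class comes in, what the gap is in the gas phase serves as the estimate in the conductor-like model of toluene, and 0.5 kcal/mol is what eight of ten keep within; the barriers themselves move no further in this class: 0.3 kcal/mol in the median against 0.3 kcal/mol; how true the continuum model is lies outside these numbers. With 0.8 kcal/mol, the move of this pair's gap lies beyond the 0.5 kcal/mol that eight of ten keep; and the order that is called in the gas phase cannot be called in the conductor-like model of toluene.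

How often such an estimate holds was counted on some computed cases of the class; for further cases it may hold less often.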